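`C([N:3](CC1Cc2c(cccc2)C1)[C@H]1CC[C@H](CC1)n1c2c(cc(cc2)C)nc1C)CC[CH2:7][Br:1]`

What does it cost to bond N3 to C7 of its own chain while C7 gives up Br1? Let us put the step on the board: `C([N:3](CC1Cc2c(cccc2)C1)[C@H]1CC[C@H](CC1)n1c2c(cc(cc2)C)nc1C)CC[CH2:7][Br:1]>>[C@H]1(CC[C@@H](CC1)n1c2c(cc(C)cc2)nc1C)[N+:3]1(CCC[CH2:7]1)CC1Cc2ccccc2C1.[Br-:1]`.

As drawn, the step is a ring closure in which an amine drives out bromide from its own chain.

We read the left side slowly. N3 carries three carbon groups: a six-membered carbocycle, a methylene bearing a fused bicyclic group, and a chain of four carbons. C7 is the terminal methylene of that chain, with Br1 on it, and three further methylene groups lie between C7 and N3. The fused ring system with two nitrogens on the far side of the carbocycle looks the same on both sides of the arrow.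

The right side holds a new five-membered ring of one nitrogen and four carbons, with a formal positive charge on that nitrogen, and a bromide anion beside it. One bond forms, N3-C7, and one breaks, C7-Br1.

So what do we want to know? How long are these two bonds at the saddle point? We begin on the left of the board, where we write C7-Br1 at 1.95 Å at the reactant end of the path. The saddle point shows lengths of 2.00 Å for N3-C7 and 2.53 Å for C7-Br1 at the saddle. On the right of the board we write N3-C7 at 1.54 Å in the path's last minimum.

Beside the lengths we want bond orders, and Wiberg bond orders stem from GFN2-xTB. The saddle point has a bond order of 0.36 for N3-C7 in the transition state, beside a bond order of 0.52 for C7-Br1.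

Now we return to our opening question, the cost.

The source of the coordinates and energies is OrbMol v2, which is a neural network potential.

For what comes now, the zero is the starting minimum, in gas-phase electronic energy, where nothing else is named. The calculation puts before this step a barrier that comes to 24.9 kcal/mol. And what is the balance of the whole step? Here we note a reaction energy of 0.4 kcal/mol between the two end minima, where the products lie together as an ion pair. The path was followed from a single starting conformer. The potential imitates ωB97M-V/def2-TZVPD. The reaction energy is uphill only because nothing solvates the ions in the gas phase: in a polar solvent such a ring closure runs downhill, to the ammonium salt.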